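`O=C(C1CC[C:7](=[O+:4][O-:5])[CH2:2]C1)C(F)(F)F`

The molecule is built on a six-membered carbon ring. One ring carbon, C7, carries the carbonyl oxide: C7 is doubly bonded to O4, and O4 is bonded to the terminal oxygen O5, with a formal positive charge on O4 and a formal negative charge on O5. C7 has two ring neighbours, both methylene carbons, and one of them, C2, holds the hydrogen H2 that moves in this step. The trifluoroacetyl group sits on the ring carbon opposite C7, so it stands on none of the reacting atoms, and as drawn it is carried through unchanged.

The step as drawn is `O=C(C1CC[C:7](=[O+:4][O-:5])[CH2:2]C1)C(F)(F)F>>O=C([C@@H]1CC[C:7]([O:4][OH:5])=[CH:2]C1)C(F)(F)F`. As drawn, from left to right, this step is a 1,4-shift of a hydrogen from the syn alkyl group of a carbonyl oxide to its end oxygen.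

The drawn structures fix the bookkeeping. H2-O5 forms and H2-C2 breaks. C2-C7 rises to a double bond, C7-O4 drops to a single bond, and the formal charges on O4 and O5 are gone. C2 keeps its other hydrogen and becomes a vinylic ring carbon, while C7 ends up bearing a hydroperoxide group. The atoms C2, C7, O4 and O5 form the chain that links the two ends of the move of H2. What the drawing leaves open is the height of the barrier and the place of the transition state on the way.

Unless something else is named, barriers are counted from the minimum at the reactant end of the path and given in electronic energy, in the gas phase, at B3LYP-D3(BJ)/def2-SVP. By bond order is meant the Wiberg bond order in the IAO basis, by charge the IAO charge.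

The atom to watch along the path is H2, bonded to C2 in the reactant and to O5 in the product. At 27% of the stretch of the path in which the bonds change, the electronic energy at B3LYP-D3(BJ)/def2-SVP in the gas phase is 12.8 kcal/mol above the minimum at the reactant end of the path, with H2-O5 at 1.52 Å (bond order 0.23), H2-C2 at 1.23 Å (0.66).

How high is the barrier? The calculation gives a 14.8 kcal/mol barrier at B3LYP-D3(BJ)/def2-SVP in the gas phase, in electronic energy, above the minimum at the reactant end of the path. Beside it stands a 14.5 kcal/mol barrier at ωB97M-V/def2-TZVP//B3LYP-D3(BJ)/def2-SVP in the gas phase, in electronic energy, above the minimum at the reactant end of the path.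

Where does the transition state lie? Judged by how far the bond changes have come at the transition state, 42% on average (under 40% early, over 60% late), the transition state is central; the per cent of the stretch says where it lies on the way, which is another measure. Along the path the bonds change in one stage.

On the descent, H2, O5 and C2 remain the atoms to look at. At 74% of the stretch of the path in which the bonds change, the electronic energy at B3LYP-D3(BJ)/def2-SVP in the gas phase is 4.5 kcal/mol below the minimum at the reactant end of the path, with H2-O5 at 0.99 Å (bond order 0.76), H2-C2 at 1.82 Å (0.08). The point at 74% of that stretch is not the path's end: its energy stands 15.3 kcal/mol above the minimum at the product end of the path. The step comes out with a -19.8 kcal/mol reaction energy at B3LYP-D3(BJ)/def2-SVP in the gas phase, in electronic energy, between the minima at the two ends of the path.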